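Look at the two molecules as drawn, and start with what sits on the atoms that will react. Partner A is `COC(=O)[C:4](C#N)=[N+:5]=[N-:6]`, which bears C4, N5 and N6, and partner B is `CC[CH:8]=[S:2]`, which bears S2 and C8. C4 carries an ester group and a cyano group, and the chain runs on from it through N5 to N6 at the end. C8 carries an ethyl group and one hydrogen, and it is double-bonded to S2. Here is the whole step: `COC(=O)[C:4](C#N)=[N+:5]=[N-:6].CC[CH:8]=[S:2]>>CC[C@H:8]1[N:6]=[N:5][C@@:4](C#N)(C(=O)OC)[S:2]1`.

The step drawn here, read from left to right, is a 1,3-dipolar cycloaddition of a diazo compound to a thiocarbonyl group.

What has to change? You need two new bonds: C4-S2 forms and N6-C8 forms. The drawn product is a ring of five atoms. S2-C8 drops to a single bond, and C4-N5 drops to a single bond as well.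

That leaves you with open questions. How long are the new bonds at the transition state? Does anything sit between the ends of the path? Which partner gives electrons? And how high is the climb?

Take the geometry now. The transition state has a single imaginary frequency of 368i cm-1, and there you find 2.44 Å for C4-S2 and 2.09 Å for N6-C8 at the transition state. For scale, the calculation has C4-S2 at 1.84 Å at the product end of the path and N6-C8 at 1.46 Å.

Charges are IAO charges and bond orders are Wiberg bond orders in the IAO basis, at B3LYP-D3(BJ)/def2-SVP. With that settled, how far has each new bond travelled? C4-S2 has covered 34% of the way to its product bond order at the transition state, and N6-C8 has covered 39% of the way to its product bond order. Compare the two, and you arrive at this: at the transition state, N6-C8 and C4-S2 are about equally far along. Where does that place the transition state between the two ends? The two forming bonds have made 37% of their change in bond order on average at the transition state, and this is an early transition state. Among the bonds already present, the structure shows a bond order of 1.21 for C4-N5 at the transition state, a bond order of 1.49 for S2-C8 and a bond order of 2.27 for N5-N6.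

Is there an intermediate on the way? The path runs in one stage.

Now the electrons: which way do they go? Partner A has given up 0.04 e of charge at the transition state, and partner B has taken up 0.04 e of charge at the transition state.

So how high is the climb? Unless something else is named, barriers are counted from the complex of the two partners and given in free energy (low modes after Grimme, 1 M), in the gas phase, at ωB97M-V/def2-TZVP//B3LYP-D3(BJ)/def2-SVP. The calculation gives a 19.7 kcal/mol barrier at ωB97M-V/def2-TZVP//B3LYP-D3(BJ)/def2-SVP in the gas phase, in free energy (low modes after Grimme, 1 M), above the complex of the two partners.

And where does the step end? In the calculation, it ends with a -15.1 kcal/mol reaction energy at ωB97M-V/def2-TZVP//B3LYP-D3(BJ)/def2-SVP in the gas phase, in free energy (low modes after Grimme, 1 M), between the minima at the two ends of the path.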